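The forecaster could see the structures and the bonds that change, and it could see no number of the calculation. The step as drawn is `C[Si](C)(C)O[C:8]1=[CH:1][C:5](=[O:3])[C:7](=[O:6])[O:9]1>>C[Si](C)(C)O[C:8]([CH:1]=[C:5]=[O:3])=[O:9].[C-:7]#[O+:6]`. As drawn, from left to right, this step is a loss of carbon monoxide from a furan-2,3-dione to an alpha-oxoketene.

What can be read off the drawing? The reactant has a five-membered ring. Going round it, O9 is joined to C7, C7 to C5, C5 to C1, C1 to C8 and C8 back to O9. C7 carries O6, C5 carries O3, and C8 carries the trimethylsiloxy group. The ring bonds O9-C7 and C7-C5 break, and C7 leaves with O6 as carbon monoxide. In the remaining chain, O9-C8 rises to a double bond, C1-C8 drops to a single bond and C5-C1 rises to a double bond, while in the departing carbon monoxide C7-O6 rises to a triple bond.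

How high should the barrier be? The forecaster reasoned that the trimethylsiloxy group would act as a strong donor toward C1 and C5. It reasoned that this donation should help C7 depart and should stabilise the growing ketene. It expected the release of carbon monoxide to help as well. The forecaster concluded that the barrier would be one that mild heating could pass.

And the geometry of the saddle point? The forecaster expected the two ring bonds to stretch unequally. It reasoned that C7-C5 would be the more stretched bond, because the donor would push density toward C5 and the motion would tip C7 away from C5. The forecaster judged that O9-C7 would stay the tighter link. The forecaster concluded that the transition state would sit in the middle of the path, with both bonds stretched and the ketene still short of linear.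

What does the calculation give for the energy? What follows is enthalpy at ωB97M-V/def2-TZVP on geometries from B3LYP-D3(BJ)/def2-SVP in the gas phase wherever nothing else is named, with each barrier counted from the reactant at its lowest located minimum. The step as a whole carries a 1.8 kcal/mol reaction energy in enthalpy between the separate, relaxed molecules of the two sides at ωB97M-V/def2-TZVP//B3LYP-D3(BJ)/def2-SVP in the gas phase. The climb in between amounts to a barrier of 17.6 kcal/mol in enthalpy above the reactant at its lowest located minimum at ωB97M-V/def2-TZVP//B3LYP-D3(BJ)/def2-SVP in the gas phase. The blind forecast of 29.0 kcal/mol for the barrier in enthalpy above the reactant at its lowest located minimum at ωB97M-V/def2-TZVP//B3LYP-D3(BJ)/def2-SVP in the gas phase came out 11.4 kcal/mol too high.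

How far have the ring bonds opened at the saddle point? In the optimised structures the oxygen side shows an O9-C7 distance of 1.41 Å at the reactant end of the path and an O9-C7 distance of 2.06 Å at the transition state. The forecast of 1.85 Å for O9-C7 came out 0.21 Å too short. The carbon side shows a C7-C5 distance of 1.56 Å at the reactant end of the path and a C7-C5 distance of 2.00 Å at the transition state. The forecast of 2.05 Å for C7-C5 came out 0.05 Å too long, which counts as a hit.

What has become of the bonding by then? The bond orders are of Wiberg's kind, in the IAO basis and the charges are IAO charges, at B3LYP-D3(BJ)/def2-SVP. The bond order of C7-C5 at the transition state, 0.42, is larger than that of O9-C7, 0.25. The forecast that C7-C5 would be the more stretched bond and O9-C7 the tighter link does not hold. Along the remaining chain the calculation has an O9-C8 bond order of 1.49 at the transition state, a C5-C1 bond order of 1.45 and a C1-C8 bond order of 1.16. Around the two outer oxygens it has a C7-O6 bond order of 2.38 and a C5-O3 bond order of 1.90.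

Where on the path does this structure stand? Along the path the bonds change in one stage. Along the path C7-C5 lags behind O9-C7. O9-C7 has made 74% of its change in bond order at the transition state, and C7-C5 has made 52% of its change in bond order. On average the two breaking bonds stand at 63% of their change in bond order. The blind forecast that the transition state would be central does not hold: this is a late transition state.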